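What sits on the reacting atoms, as drawn? One reactant is `C[C:9]#[N+:1][CH2-:8]`. In it C9 bears a methyl group and a triple bond to N1, N1 has the formal positive charge, and C8 is a methylene carbon on N1 with the formal negative charge. The other reactant is `CCC(=O)[C:4](C)=[CH2:7]`. Its double bond joins C4 and C7. C4 bears a methyl group and the carbonyl group of an ethyl ketone, while C7 carries hydrogens alone.

Two ends meet two ends, and that allows two pairings. The names of the paths go by C9, the substituted carbon of its reactant, and by the alkene carbon that C9 meets. The substituted carbon at substituted carbon path is drawn as `C[C:9]#[N+:1][CH2-:8].CCC(=O)[C:4](C)=[CH2:7]>>CCC(=O)[C@@:4]1(C)[C:9](C)=[N:1][CH2:8][CH2:7]1`. There C9-C4 forms and C8-C7 forms. The substituted carbon at unsubstituted carbon path is drawn as `C[C:9]#[N+:1][CH2-:8].CCC(=O)[C:4](C)=[CH2:7]>>CCC(=O)[C@@:4]1(C)[CH2:8][N:1]=[C:9](C)[CH2:7]1`. There C9-C7 forms and C8-C4 forms. Two bonds form on each path, and the same four carbons are involved. Which pairing comes with the lower barrier, and by how much?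

What would one expect from the structures alone? The forecaster reasoned that C8 would be the nucleophilic end of its reactant and that C9 would be the electrophilic end. The forecaster reasoned that the carbonyl group would polarise the double bond and that C7 would be the electrophilic alkene carbon. The forecaster expected that a single interaction of C8 with C7 would dominate the transition state. It argued that the carbonyl group would stabilise the negative charge developing at C4. It thought that the rival pairing would put C8 onto C4 and lose that main interaction. The forecaster expected that the substituted carbon at substituted carbon path would have the lower barrier, and it guessed a size for the gap.

Energies need a convention: the level is ωB97M-V/def2-TZVP//B3LYP-D3(BJ)/def2-SVP in the gas phase, the energies are given in electronic energy and a barrier is counted from the separated molecules, unless something else is named. The blind forecast that the substituted carbon at substituted carbon path would have the lower barrier holds: the barrier in electronic energy above the separated molecules at ωB97M-V/def2-TZVP//B3LYP-D3(BJ)/def2-SVP in the gas phase on the substituted carbon at substituted carbon path, -0.2 kcal/mol, is lower than that on the substituted carbon at unsubstituted carbon path, 1.1 kcal/mol. Now the size of the gap. The blind forecast of 3.0 kcal/mol for the gap by which the substituted carbon at substituted carbon path would lie below the other, both barriers taken in electronic energy above the separated molecules at ωB97M-V/def2-TZVP//B3LYP-D3(BJ)/def2-SVP in the gas phase, came out 1.7 kcal/mol too large, which counts as a hit.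

Two barriers are only two numbers, and a sceptic wants the structures behind them. Are the two new bonds equally long at each saddle point? C8-C7 at the transition state of the substituted carbon at substituted carbon path, 2.47 Å, is shorter than C9-C4, 2.54 Å. On the rival path, C9-C7 at the transition state of the substituted carbon at unsubstituted carbon path, 2.36 Å, is shorter than C8-C4, 2.70 Å.

With both geometries in view, the ordering of the paths can be pinned down. The substituted carbon at substituted carbon path is favoured over the substituted carbon at unsubstituted carbon path, of the paths computed. The margin can be stated directly: the barrier in electronic energy above the separated molecules at ωB97M-V/def2-TZVP//B3LYP-D3(BJ)/def2-SVP in the gas phase of the substituted carbon at unsubstituted carbon path lies 1.3 kcal/mol above that of the substituted carbon at substituted carbon path.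

What sets the two saddle points apart? Two further questions remain, on position along the path and on charge, and a definition is owed for them: the charges are IAO charges and the bond orders are of Wiberg's kind, in the IAO basis, at B3LYP-D3(BJ)/def2-SVP. Where do the saddle points stand between reactants and products? The transition state is early in both paths. Then the charges, atom by atom, beginning with the two carbons of the reactant that holds N1. The charge on C9 at the transition state of the substituted carbon at unsubstituted carbon path, 0.07 e, is more negative than that at the transition state of the substituted carbon at substituted carbon path, 0.10 e. At the methylene end, the charge on C8 at the transition state of the substituted carbon at unsubstituted carbon path, -0.24 e, is more positive than that at the transition state of the substituted carbon at substituted carbon path, -0.27 e. On the alkene carbons the calculation has C4 with a charge of -0.04 e at the transition state of the substituted carbon at substituted carbon path and C7 with a charge of -0.30 e. The rival path has C4 with a charge of -0.06 e at the transition state of the substituted carbon at unsubstituted carbon path and C7 with a charge of -0.27 e.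

What of the far end of each path, the two products? The reaction energy in electronic energy between the separate, relaxed molecules of the two sides at ωB97M-V/def2-TZVP//B3LYP-D3(BJ)/def2-SVP in the gas phase on the substituted carbon at substituted carbon path, -75.8 kcal/mol, and that on the substituted carbon at unsubstituted carbon path, -76.4 kcal/mol, are about the same.

One check remains: what do the energies of the geometry's own method say about the two barriers? The barrier in electronic energy above the separated molecules at B3LYP-D3(BJ)/def2-SVP in the gas phase on the substituted carbon at unsubstituted carbon path, -2.6 kcal/mol, is higher than that on the substituted carbon at substituted carbon path, -3.9 kcal/mol.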